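What can be read off `CNC(=O)[CH2:9]/[CH:3]=[CH:2]\[CH:4]=[CH2:7]` before any energy is asked for? C9 carries the migrating hydrogen H9 and sits next to the carbonyl carbon of an N-methyl amide group. On its other side C9 is joined to C3. From there the chain runs through C2 and C4 to the terminal methylene carbon C7. In the product `CNC(=O)/[CH:9]=[CH:3]/[CH:2]=[CH:4]\[CH3:7]` the hydrogen stands on C7, which has become a methyl group.

Which bonds must change? H9-C9 breaks and H9-C7 forms. C9-C3 rises to a double bond, and C2-C4 rises to a double bond. C3-C2 drops to a single bond, and C4-C7 drops to a single bond. The amide group itself keeps all its bonds as drawn. The saddle point of this hydrogen shift was located at B3LYP-D3(BJ)/def2-SVP in the gas phase, and in it the amide carbonyl group is s-trans to the forming C9-C3 double bond.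

How high is the barrier, and how does the number depend on the level that evaluates it? A sceptic wants the convention fixed before any value: unless something else is named, an energy here is an electronic energy at B3LYP-D3(BJ)/def2-SVP in the gas phase, and a barrier is counted from the reactant at its lowest located minimum.

What does a change of level do on the same set of optimised structures? Two other levels were applied as single points. For the one with the small basis set, going from B3LYP-D3(BJ)/def2-SVP to M06-2X/6-31G(d)//B3LYP-D3(BJ)/def2-SVP, in electronic energy in the gas phase, raises the barrier, counted from the reactant at its lowest located minimum, by 3.0 kcal/mol. For the one with the extended basis set, going from B3LYP-D3(BJ)/def2-SVP to M06-2X/6-311+G(d,p)//B3LYP-D3(BJ)/def2-SVP, in electronic energy in the gas phase, raises the barrier, counted from the reactant at its lowest located minimum, by 3.4 kcal/mol.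

Which absolute values stand behind these shifts? At the geometry's own level the hydrogen transfer has a barrier in electronic energy above the reactant at its lowest located minimum at B3LYP-D3(BJ)/def2-SVP in the gas phase that comes to 33.8 kcal/mol. The next single point yields a barrier in electronic energy above the reactant at its lowest located minimum at M06-2X/6-31G(d)//B3LYP-D3(BJ)/def2-SVP in the gas phase that comes to 36.7 kcal/mol. The remaining one yields a barrier in electronic energy above the reactant at its lowest located minimum at M06-2X/6-311+G(d,p)//B3LYP-D3(BJ)/def2-SVP in the gas phase that comes to 37.2 kcal/mol.

What does the shift of H9 from C9 to C7 return in energy? For the geometry's own level the answer is a reaction energy in electronic energy between the separate, relaxed molecules of the two sides at B3LYP-D3(BJ)/def2-SVP in the gas phase that comes to -5.0 kcal/mol. With the small basis set comes a reaction energy in electronic energy between the separate, relaxed molecules of the two sides at M06-2X/6-31G(d)//B3LYP-D3(BJ)/def2-SVP in the gas phase that comes to -4.4 kcal/mol. With the extended basis set comes a reaction energy in electronic energy between the separate, relaxed molecules of the two sides at M06-2X/6-311+G(d,p)//B3LYP-D3(BJ)/def2-SVP in the gas phase that comes to -3.2 kcal/mol.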